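What the forecaster could see was the drawing alone: two structures, the bond that changes, the level and the medium. What it could not see was any number of the calculation. The step as drawn is `CC(C)(C)c1cn[c:3]([N:6]=[N+:8]=[N-:2])[n:1]c1>>CC(C)(C)c1cn[c:3]2[n:6][n:8][n:2][n:1]2c1`. The step drawn here, read from left to right, is an azide-tetrazole ring closure.

Read off the drawing, C3 carries the azide chain through N6, N8 stands in the middle of that chain and N2 at its open end. N1 is a ring nitrogen bonded to C3. One new bond must form, N1-N2. The product has a five-membered ring fused to the six-membered ring of the reactant.

What has to be settled from this? Three things: how high the climb is, how close N1 and N2 stand at the saddle point, and where on the path that point lies.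

The azide would have to turn so that N2 points toward N1, and that small cost should count toward the barrier. The forecaster reasoned that an electron-poor ring would make the lone pair on N1 less available and slow the closure. The forecaster thought that the cyclic six-electron arrangement would be geometrically well prepared, and it judged the process concerted and pericyclic in character. The forecaster inferred a value for the barrier from these considerations. The forecaster pictured a bending azide at the transition state and an N1-N2 separation between the contact of the reactant and the short bond of the tetrazole. The forecaster concluded that the transition state would be central because the bond lengths would change progressively.

How high is the climb, then? The terms of any answer must be stated. The level is ωB97M-V/def2-TZVP//B3LYP-D3(BJ)/def2-SVP in the gas phase, the energies are given in electronic energy with zero-point energy and a barrier is counted from the reactant at its lowest located minimum, unless something else is named. The calculation gives a barrier of 22.9 kcal/mol above the reactant at its lowest located minimum, in electronic energy with zero-point energy at ωB97M-V/def2-TZVP//B3LYP-D3(BJ)/def2-SVP in the gas phase. The blind forecast of 22.0 kcal/mol for the barrier in electronic energy with zero-point energy above the reactant at its lowest located minimum at ωB97M-V/def2-TZVP//B3LYP-D3(BJ)/def2-SVP in the gas phase proved 0.9 kcal/mol too low, which counts as a hit.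

Does the path pause at an intermediate on the way? The path runs in one stage. And where does it end in energy? The closure carries a reaction energy that comes to 0.3 kcal/mol between the reactant and the product, each at its lowest located minimum, in electronic energy with zero-point energy at ωB97M-V/def2-TZVP//B3LYP-D3(BJ)/def2-SVP in the gas phase.

Now the geometry, which needs a yardstick. The path ends with an N1-N2 distance of 1.35 Å at the product end of the path. The optimised saddle point has an N1-N2 distance of 1.95 Å at the transition state. The forecast of 2.05 Å for N1-N2 proved 0.10 Å too long, which counts as a hit.

A distance is one measure, and the electrons are another. Charges are IAO charges and bond orders are Wiberg bond orders in the IAO basis, at B3LYP-D3(BJ)/def2-SVP. What happens at the two ends of the new bond? The path starts with N1 with a charge of -0.33 e at the reactant end of the path, and the saddle point has N1 with a charge of -0.20 e at the transition state. At the azide terminus the start has N2 with a charge of -0.13 e at the reactant end of the path, and the saddle point has N2 with a charge of -0.07 e at the transition state.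

How far have the bonds themselves come? The saddle point shows a bond order of 0.47 for N1-N2, beside a bond order of 1.20 for C3-N6 and a bond order of 2.08 for N8-N2. N1-N2 has covered 38% of the way to its product bond order. As for where the saddle point lies on the path, the blind forecast that the transition state would be central does not hold: the saddle point is early.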